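The bonds at stake stand in the drawing: `C[C:6]#[N+:2][CH2-:8].COC[N:1]=[C:4](C)C>>COC[N:1]1[CH2:8][N:2]=[C:6](C)[C:4]1(C)C`. Two bonds have to be made, C6-C4 and C8-N1, and none is drawn as breaking, while C4-N1 drops to a single bond and C6-N2 drops from a triple to a double bond. In `C[C:6]#[N+:2][CH2-:8]`, N2 stands between C6, which bears a methyl group, and C8, a methylene end; N2 carries the formal positive charge and C8 the formal negative one. In `COC[N:1]=[C:4](C)C`, N1 bears a methoxymethyl group and C4 bears two methyl groups. The product `COCN1CN=C(C)C1(C)C` carries a five-membered ring.

As drawn, from left to right, this step is a 1,3-dipolar cycloaddition of a nitrile ylide to an imine.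

What has to be known before anyone quotes a barrier for this step? Which kind of energy is meant, counted from where, and by which method? How far does the number move when one of these is exchanged?

To fix the terms, here the level is ωB97M-V/def2-TZVP//B3LYP-D3(BJ)/def2-SVP in the gas phase, energies are told in electronic energy and a barrier is measured from the separated molecules, save where something else is named. The saddle point then carries a 5.4 kcal/mol barrier above the separated molecules, in electronic energy at ωB97M-V/def2-TZVP//B3LYP-D3(BJ)/def2-SVP in the gas phase.

Is that bare figure the one to quote? Add the vibrations at their zero point, and the climb comes out as a 7.1 kcal/mol barrier above the separated molecules, in electronic energy with zero-point energy at ωB97M-V/def2-TZVP//B3LYP-D3(BJ)/def2-SVP in the gas phase. Enthalpy is the next question, and the same saddle point has a 6.3 kcal/mol barrier above the separated molecules, in enthalpy at ωB97M-V/def2-TZVP//B3LYP-D3(BJ)/def2-SVP in the gas phase. What of free energy? The harmonic treatment yields a 20.4 kcal/mol barrier above the separated molecules, in free energy (harmonic, 1 atm) at ωB97M-V/def2-TZVP//B3LYP-D3(BJ)/def2-SVP in the gas phase.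

The soft vibrations still need a closer look. In the treatment of low modes after Grimme, the entropy of each vibration lies between that of a harmonic oscillator and that of a free rotor, the softer the vibration the closer to the rotor, while zero-point energy and enthalpy stay harmonic. With that treatment the climb comes out as a 20.6 kcal/mol barrier above the separated molecules, in free energy (low modes after Grimme, 1 atm) at ωB97M-V/def2-TZVP//B3LYP-D3(BJ)/def2-SVP in the gas phase.

Which standard state is meant has still to be said. On the molar scale, the harmonic treatment yields an 18.5 kcal/mol barrier above the separated molecules, in free energy (harmonic, 1 M) at ωB97M-V/def2-TZVP//B3LYP-D3(BJ)/def2-SVP in the gas phase. On that same scale, the low-mode treatment yields an 18.7 kcal/mol barrier above the separated molecules, in free energy (low modes after Grimme, 1 M) at ωB97M-V/def2-TZVP//B3LYP-D3(BJ)/def2-SVP in the gas phase.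

All of this rests on one method. What happens when the structures are held and the method is exchanged? One set of structures, the saddle point and the minima on both sides as optimised at B3LYP-D3(BJ)/def2-SVP, gives a barrier in electronic energy above the separated molecules in the gas phase of 2.0 kcal/mol at B3LYP-D3(BJ)/def2-SVP, 5.2 kcal/mol at B3LYP-D3(BJ)/def2-TZVP, 2.0 kcal/mol at M06-2X/6-31G(d), 5.5 kcal/mol at ωB97X-D/6-311+G(d,p) and 5.4 kcal/mol at ωB97M-V/def2-TZVP. Each exchange can also be set against the level that made the geometries. For the same functional, in electronic energy in the gas phase, the change from B3LYP-D3(BJ)/def2-SVP to B3LYP-D3(BJ)/def2-TZVP//B3LYP-D3(BJ)/def2-SVP raises the barrier, counted from the separated molecules, by 3.2 kcal/mol. Then comes another functional and another basis set: in electronic energy in the gas phase, the change from B3LYP-D3(BJ)/def2-SVP to M06-2X/6-31G(d)//B3LYP-D3(BJ)/def2-SVP moves the barrier, counted from the separated molecules, by 0.0 kcal/mol: the two values count as about the same. One exchange remains: in electronic energy in the gas phase, the change from B3LYP-D3(BJ)/def2-SVP to ωB97X-D/6-311+G(d,p)//B3LYP-D3(BJ)/def2-SVP raises the barrier, counted from the separated molecules, by 3.5 kcal/mol.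

Where does the step lead?

The step shows a reaction energy of -61.7 kcal/mol between the minima at the two ends of the path, in electronic energy at ωB97M-V/def2-TZVP//B3LYP-D3(BJ)/def2-SVP in the gas phase.

The step also shows a reaction energy of -54.2 kcal/mol between the minima at the two ends of the path, in electronic energy at B3LYP-D3(BJ)/def2-SVP in the gas phase.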